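`[BH3-:1][NH3+:4].C[C@H](c1ccc(Br)cc1)[CH:6]=[O:3]>>[BH2:1][NH2:4].C[C@H](c1ccc(Br)cc1)[CH2:6][OH:3]`

`[BH3-:1][NH3+:4].C[C@H](C1OCCO1)[CH:6]=[O:3]>>[BH2:1][NH2:4].C[C@H](C1OCCO1)[CH2:6][OH:3]`

The two reactions shown share their class: either one, taken from left to right as drawn, is a transfer of two hydrogens from an amine borane to a carbonyl group.

The 4-bromophenyl member and the 1,3-dioxolan-2-yl member share one partner and one reacting core. On the left-hand side of each stand the amine borane and an aldehyde. In the amine borane, B1 carries a formal negative charge and H1, N4 carries a formal positive charge and H4, and B1 is joined to N4. In the aldehyde, C6 is doubly bonded to O3. On the right-hand side of each stand two molecules: a neutral one of B1 and N4 with two hydrogens on each atom, and a primary alcohol. The right-hand side has two bonds that the left-hand side lacks: H4-O3 and H1-C6. Gone are H4-N4 and B1-H1, and C6-O3 drops to a single bond. The changed group is the 4-bromophenyl ring in one member and the 1,3-dioxolan-2-yl ring in the other. On both sides of each reaction, this group is bonded to the carbon next to C6, an atom with no bond that changes: it stands one atom away from C6 and two atoms away from O3.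

Lower means more negative or less positive, and a lower member is named only where the two differ by more than 1.0 kcal/mol; neither the kind of energy nor the medium changes: each number is an electronic reaction energy in the gas phase; either member's reaction energy is a difference between the separate, relaxed molecules of the two sides: right-hand side less left-hand side; structures are not part of the comparison: reactants and products are those optimised at B3LYP-D3(BJ)/def2-SVP for both levels. At B3LYP-D3(BJ)/def2-SVP the 4-bromophenyl member shows a reaction energy of -22.6 kcal/mol, the 1,3-dioxolan-2-yl member one of -26.5 kcal/mol: a difference of 3.9 kcal/mol, and the 1,3-dioxolan-2-yl member lies lower. At ωB97M-V/def2-TZVP the reaction energy of the 4-bromophenyl member is -24.3 kcal/mol and that of the 1,3-dioxolan-2-yl member -26.5 kcal/mol, so that the 1,3-dioxolan-2-yl member lies 2.2 kcal/mol lower. Subtracting the 4-bromophenyl member's reaction energy from the 1,3-dioxolan-2-yl member's gives the energy of a formal exchange: the 1,3-dioxolan-2-yl member's reaction forwards, the 4-bromophenyl member's backwards. Putting ωB97M-V/def2-TZVP in place of B3LYP-D3(BJ)/def2-SVP shifts the 4-bromophenyl member's reaction energy by -1.7 kcal/mol and the 1,3-dioxolan-2-yl member's by 0.0 kcal/mol; the difference between the two changes by 1.7 kcal/mol, from -3.9 kcal/mol to -2.2 kcal/mol. Within the class (271 counted pairs from 249 reactions), this change of level shifts a reaction energy by 1.7 kcal/mol and the difference within a pair by 0.5 kcal/mol, median sizes; in eight pairs out of ten the difference changes by at most 1.3 kcal/mol; ranking is possible at B3LYP-D3(BJ)/def2-SVP for 198 pairs: at ωB97M-V/def2-TZVP the ranking comes out the same in 183, opposite in none, too close to call in 15; this pair is part of that count. On a further pair from this class, no correction is applied: the difference at B3LYP-D3(BJ)/def2-SVP is taken over at ωB97M-V/def2-TZVP, and eight times out of ten that misses by 1.3 kcal/mol or less; of the 198 ranked pairs the ranking survives in 183; single reaction energies are shifted at least twice as much, 1.7 kcal/mol against 0.5 kcal/mol in the median; the 1.3 kcal/mol reflects how the differences scatter, not how accurate either level is. The rule, applied to this pair, misses by 1.7 kcal/mol, outside the 1.3 kcal/mol allowed; and the 1,3-dioxolan-2-yl member keeps the lower reaction energy from B3LYP-D3(BJ)/def2-SVP to ωB97M-V/def2-TZVP.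

How often such an estimate holds was counted on some computed cases of the class; for further cases it may hold less often.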